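What the forecaster could see was the drawing of the reaction: two small molecules and the bonds that change between them. What it could not see was anything from the calculation: no energy, no length, no bond order. I read results like this as someone who makes molecules, so I start from the same drawing. A bromine-bearing ketene meets an aldehyde whose side chain is two carbons long and ends in two fluorines. Partner A is `O=[C:2]=[CH:4]Br`, which bears C2 and C4, and partner B is `[O:3]=[CH:6]CC(F)F`, which bears O3 and C6. C2 is the central carbon of the ketene, and C4 carries the bromine. C6 is the aldehyde carbon, and O3 is its oxygen. Two bonds form, C4-C6 and C2-O3. C4-C2 drops to a single bond, and C6-O3 drops to a single bond. The product is a four-membered ring. In the drawn product, the bromine sits on C4 and the side chain on C6, the two ring carbons joined by the new C4-C6 bond. C2 keeps its outer oxygen as a carbonyl, and O3 becomes the ring oxygen.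

The forecaster reasoned that C2 would be the strongly electrophilic site and that O3 would be the nucleophilic one. The forecaster thought that the bromine on C4 would make C2 more electrophilic still. The fluorines on the side chain should make O3 a poorer donor and C6 a better acceptor. From all this the forecaster expected C2-O3 to be close to a finished bond at the transition state and C4-C6 to stay long. The forecaster judged that these two would balance out and that the transition state would be central. For this thermal reaction with no Lewis acid the forecaster expected a real barrier above the complex of the two partners.

A chemist asks three things of a result like this: how tight the ring is at the saddle point, what it costs to get there, and how high the climb is. Along the path the bonds change in one stage. Lengths come first. The optimised saddle point has C2-O3 at 1.82 Å at the transition state. The forecast of 1.75 Å for C2-O3 is 0.07 Å shorter than the calculated value and counts as a hit. For comparison, the calculation sets C2-O3 at 1.37 Å at the product end of the path. Turning to the carbon-carbon bond, the same structure shows C4-C6 at 2.29 Å at the transition state. The forecast of 2.45 Å for C4-C6 is 0.16 Å longer than the calculated value. Beside that stands C4-C6 at 1.55 Å at the product end of the path.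

Lengths tell me where the atoms are, and I also want to know how much bonding is there. For that yardstick, bond orders are Wiberg bond orders in the IAO basis and charges are IAO charges, at B3LYP-D3(BJ)/def2-SVP. Of the bonds being made, the saddle point shows a bond order of 0.28 for C4-C6 at the transition state and a bond order of 0.40 for C2-O3. The two original multiple bonds carry a bond order of 1.36 for C4-C2 and a bond order of 1.44 for C6-O3. C4-C6 has made 29% of its change in bond order, and C2-O3 has made 37% of its change in bond order. By bond order, C2-O3 is thus further from a finished bond than the forecaster expected. On average the two forming bonds stand at 33% of their change in bond order. The blind forecast that the transition state would be central does not hold: this is an early transition state.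

Now to the energies: energies are given in electronic energy at ωB97M-V/def2-TZVP//B3LYP-D3(BJ)/def2-SVP in the gas phase, unless something else is named, and a barrier is counted from the complex of the two partners. Getting the two molecules into their saddle-point shapes is the first bill to pay: the electronic distortion energy of partner B at B3LYP-D3(BJ)/def2-SVP in the gas phase, 6.5 kcal/mol, is smaller than that of partner A, 18.3 kcal/mol. Against that bill stands an electronic interaction energy of -10.7 kcal/mol between the two distorted partners at the transition state at B3LYP-D3(BJ)/def2-SVP in the gas phase.

How do the frontier orbitals of the two partners line up? Partner A has the HOMO of partner A at -6.5 eV at B3LYP-D3(BJ)/def2-SVP and the LUMO of partner A at -2.3 eV at B3LYP-D3(BJ)/def2-SVP. Partner B has the HOMO of partner B at -7.5 eV at B3LYP-D3(BJ)/def2-SVP and the LUMO of partner B at -1.3 eV at B3LYP-D3(BJ)/def2-SVP. The gap from the HOMO of partner A to the LUMO of partner B at B3LYP-D3(BJ)/def2-SVP, 5.2 eV, and the gap from the HOMO of partner B to the LUMO of partner A at B3LYP-D3(BJ)/def2-SVP, 5.2 eV, are about the same.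

For the whole step, from complex to ring, the calculation arrives at a reaction energy of -32.8 kcal/mol in electronic energy between the minima at the two ends of the path at ωB97M-V/def2-TZVP//B3LYP-D3(BJ)/def2-SVP in the gas phase. Last comes the height of the climb itself. Keeping the structures of the saddle point and of the minima on both sides as B3LYP-D3(BJ)/def2-SVP gave them, the barrier in electronic energy above the complex of the two partners in the gas phase is 20.0 kcal/mol at B3LYP-D3(BJ)/def2-SVP, 18.4 kcal/mol at B3LYP-D3(BJ)/6-31G(d), 23.3 kcal/mol at M06-2X/def2-TZVP, 17.7 kcal/mol at PBE0-D3(BJ)/def2-SVP and 22.4 kcal/mol at ωB97M-V/def2-TZVP. The blind forecast of 22.0 kcal/mol for the barrier in electronic energy above the complex of the two partners at ωB97M-V/def2-TZVP//B3LYP-D3(BJ)/def2-SVP in the gas phase lies 0.4 kcal/mol under the calculated value and counts as a hit.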